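`[CH:5]#[CH:3].C1CC([S:7][OH:1])C1>>C1CC([S@:7]([CH:3]=[CH2:5])=[O:1])C1`

`[CH:5]#[CH:3].Fc1c(F)c(F)c([S:7][OH:1])c(F)c1F>>Fc1c(F)c(F)c([S@@:7]([CH:3]=[CH2:5])=[O:1])c(F)c1F`

Each of the two reactions drawn here, read from left to right, is a syn addition of a sulfenic acid to an alkyne over five centres, giving the vinyl sulfoxide.

Both reactions use the same alkyne, acetylene, `[CH:5]#[CH:3]`, whose two carbons, C3 and C5, each carry one hydrogen. Both also use a sulfenic acid: a sulfur atom, S7, holding a hydroxyl group made up of O1 and H1, plus one other group. In the cyclobutyl member this partner is `OSC1CCC1`, and in the pentafluorophenyl member it is `OSc1c(F)c(F)c(F)c(F)c1F`.

The bond changes are identical in the two reactions. O1-H1 breaks. C5-H1 forms, and C3-S7 forms in the same step. C5-C3 is drawn triple on the left and double on the right, while the sulfur-oxygen bond is drawn single on the left and double on the right.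

The one group that changes is the one on sulfur. The cyclobutyl member carries a saturated ring of four carbons. The pentafluorophenyl member carries a benzene ring of six carbons, five of which bear fluorine. In each member, one ring carbon is attached directly to S7, so the changed group sits on an atom that gains a bond.

The products are the two vinyl sulfoxides. In each, S7 has three neighbours: O1, the vinyl carbon C3 and the ring carbon of its group. C5 is the methylene end of the new vinyl group.

The two barriers have one kind of zero: the separated molecules; which barrier is the lower is said only for gaps over 1.0 kcal/mol; the geometries come from the gas phase for both media; the barriers are told in electronic energy, all of them at B3LYP-D3(BJ)/def2-SVP.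

The cyclobutyl member's barrier stands at 7.5 kcal/mol and the pentafluorophenyl member's at 11.4 kcal/mol in the gas phase; the cyclobutyl member's is the lower by 3.9 kcal/mol.

In a conductor-like polarizable continuum model of acetonitrile one finds a barrier of 10.8 kcal/mol for the cyclobutyl member and of 14.0 kcal/mol for the pentafluorophenyl member: the two lie 3.2 kcal/mol apart, and the cyclobutyl member has the lower barrier.

The barriers move by +3.3 kcal/mol for the cyclobutyl member and by +2.6 kcal/mol for the pentafluorophenyl member between the gas phase and the conductor-like model of acetonitrile; with its sign, as the pentafluorophenyl member's barrier less the cyclobutyl member's, the gap reads +3.9 kcal/mol and then +3.2 kcal/mol: a move of 0.7 kcal/mol.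

Taking the counted pairs of the class together, 212 pairs of 169 reactions, the sizes of the moves have these medians: 2.8 kcal/mol for a barrier, 0.3 kcal/mol for a gap; for eight of ten gaps the move is 0.8 kcal/mol or less; among the 99 pairs with a called gap in the gas phase the order is the same in the conductor-like model of acetonitrile for 84, the other way round for none and too close to call for 15; the count holds this pair too.

Where a further pair of the class comes in, the gap in the gas phase carries over to the conductor-like model of acetonitrile as it is, within 0.8 kcal/mol in eight cases of ten; a barrier by itself moves by 2.8 kcal/mol in the median, at least twice as far as a gap (0.3 kcal/mol); the 0.8 kcal/mol comes from the spread of the gaps' moves and holds nothing of the error of the continuum model.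

Worked on this pair: a move of 0.7 kcal/mol, within the 0.8 kcal/mol that eight of ten keep; the order of the two holds, with the cyclobutyl member the lower in the gas phase as in the conductor-like model of acetonitrile.

How often such an estimate holds was counted on some computed cases of the class; for further cases it may hold less often.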